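Notes to self on the step `Clc1ccc([CH:9]=[N+:4]=[N-:2])cc1.C[C:3]1=[CH:6]C1>>C[C@:3]12C[C@H:6]1[C@@H:9](c1ccc(Cl)cc1)[N:4]=[N:2]2`, starting from what sits on the reacting atoms. In `Clc1ccc([CH:9]=[N+:4]=[N-:2])cc1` the carbon C9 carries one hydrogen and the para-chlorophenyl ring; it is joined to N4, which is drawn with a positive formal charge, and N4 is joined to the terminal N2, drawn with a negative one. In `C[C:3]1=[CH:6]C1` the ring double bond is C6-C3. C3 carries the methyl group, C6 carries a hydrogen, and a methylene carbon links the two, which makes a three-membered ring.

Reading across to `C[C@:3]12C[C@H:6]1[C@@H:9](c1ccc(Cl)cc1)[N:4]=[N:2]2`: C9-C6 forms and N2-C3 forms. C6-C3 drops to a single bond, and C9-N4 drops to a single bond. The nitrogen end of the three-atom unit goes to the methyl-bearing carbon, and the aryl-bearing carbon goes to the carbon with the hydrogen. The cyclopropane ring stays intact in the product and shares its C6-C3 edge with the newly made ring. At the saddle point the reacting atoms C9, N4, N2, C3 and C6 form a ring of five atoms.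

The saddle point and the minima on both sides were optimised at B3LYP-D3(BJ)/def2-SVP in the gas phase. All other levels below are single points on those structures. Questions to keep open while reading the energies. How high is the barrier at the level of the geometries? What does each of the other levels give for the same set of structures? What is the share of the dispersion term? And what does the reaction energy come to?

Convention for these notes: unless something else is named, an energy here is an electronic energy at B3LYP-D3(BJ)/def2-SVP in the gas phase, and a barrier is counted from the separated molecules.

Barriers, one entry for the whole set: keeping the structures of the saddle point and of the minima on both sides as B3LYP-D3(BJ)/def2-SVP gave them, the barrier in electronic energy above the separated molecules in the gas phase is 7.8 kcal/mol at B3LYP-D3(BJ)/def2-SVP, 15.7 kcal/mol at B3LYP/def2-SVP, 9.5 kcal/mol at PBE0-D3(BJ)/def2-TZVP, 11.3 kcal/mol at ωB97M-V/def2-TZVP and 10.8 kcal/mol at ωB97X-D/def2-SVP.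

Reaction energies next, in the same order of levels. The level of the geometries itself gives a -52.9 kcal/mol reaction energy in electronic energy between the separate, relaxed molecules of the two sides at B3LYP-D3(BJ)/def2-SVP in the gas phase. With the dispersion term left off, the calculation finds a -45.4 kcal/mol reaction energy in electronic energy between the separate, relaxed molecules of the two sides at B3LYP/def2-SVP//B3LYP-D3(BJ)/def2-SVP in the gas phase. Then comes a -58.9 kcal/mol reaction energy in electronic energy between the separate, relaxed molecules of the two sides at PBE0-D3(BJ)/def2-TZVP//B3LYP-D3(BJ)/def2-SVP in the gas phase. The two remaining levels yield a -60.4 kcal/mol reaction energy in electronic energy between the separate, relaxed molecules of the two sides at ωB97M-V/def2-TZVP//B3LYP-D3(BJ)/def2-SVP in the gas phase and a -61.4 kcal/mol reaction energy in electronic energy between the separate, relaxed molecules of the two sides at ωB97X-D/def2-SVP//B3LYP-D3(BJ)/def2-SVP in the gas phase.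

Now the shifts of the barrier against the level of the geometries. On the dispersion term: at B3LYP-D3(BJ)/def2-SVP, in electronic energy, the D3(BJ) dispersion term lowers the barrier, counted from the separated molecules, by 7.9 kcal/mol. For the next level in the row, in electronic energy in the gas phase, the change from B3LYP-D3(BJ)/def2-SVP to PBE0-D3(BJ)/def2-TZVP//B3LYP-D3(BJ)/def2-SVP raises the barrier, counted from the separated molecules, by 1.7 kcal/mol. After that, in electronic energy in the gas phase, the change from B3LYP-D3(BJ)/def2-SVP to ωB97M-V/def2-TZVP//B3LYP-D3(BJ)/def2-SVP raises the barrier, counted from the separated molecules, by 3.5 kcal/mol. And for the remaining level, in electronic energy in the gas phase, the change from B3LYP-D3(BJ)/def2-SVP to ωB97X-D/def2-SVP//B3LYP-D3(BJ)/def2-SVP raises the barrier, counted from the separated molecules, by 3.0 kcal/mol.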